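`C[C:1]([CH:4]=[CH2:8])=[CH2:9].N#C[C:2]#[CH:5]`

The two reactions differ in one group on one carbon: C1 of the diene carries a methyl group in `C=CC(=C)C` and a fluoro group in `C=CC(=C)F`. Everything else is the same, and the partner in both is `C#CC#N`. The methyl member, with its atoms labelled, runs as `C[C:1]([CH:4]=[CH2:8])=[CH2:9].N#C[C:2]#[CH:5]>>C[C:1]1=[CH:4][CH2:8][CH:5]=[C:2](C#N)[CH2:9]1`; the fluoro member carries the same labels.

Two bonds form, C8-C5 and C9-C2, and the product holds a six-membered ring. Along the way C4-C1 rises to a double bond, C8-C4 drops to a single bond, C1-C9 drops to a single bond and C2-C5 drops from a triple to a double bond. C1 forms no new bond of its own. It is joined to C4 and to C9, and C9 is one of the two carbons that gain a new bond. The changed group sits next to that reacting atom, while C8 stands beyond C4, at the other end of the diene.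

What does this exchange do to the barrier? How do the two new bonds stand at each transition state? Does anything change at C9, the carbon beside the group?

The barrier is the place to begin, and here unless something else is named, an energy here is an electronic energy at ωB97M-V/def2-TZVP on geometries from B3LYP-D3(BJ)/def2-SVP in the gas phase and a barrier is counted from the separated molecules. For this pair of reactions, the calculation has it that from the methyl member to the fluoro member the barrier in electronic energy above the separated molecules at ωB97M-V/def2-TZVP//B3LYP-D3(BJ)/def2-SVP in the gas phase goes up by 1.4 kcal/mol, from 20.0 kcal/mol to 21.4 kcal/mol. A second pair of barriers stands beside these: the barrier in electronic energy above the separated molecules at B3LYP-D3(BJ)/def2-SVP in the gas phase for the fluoro member, 15.4 kcal/mol, is higher than that for the methyl member, 13.8 kcal/mol.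

Now the transition states, where by bond order is meant the Wiberg bond order in the IAO basis, by charge the IAO charge, at B3LYP-D3(BJ)/def2-SVP. How long is C9-C2, the new bond beside the changed carbon, in each member, and how long is C8-C5? The optimised structures settle it: C9-C2 at the transition state of the methyl member, 2.51 Å, is longer than C8-C5, 2.13 Å, and C9-C2 at the transition state of the fluoro member, 2.52 Å, is longer than C8-C5, 2.12 Å.

Which of the two bonds has come further in each member? C8-C5 is further along than C9-C2 at the transition state of the methyl member, and at the transition state of the fluoro member, C9-C2 is less advanced than C8-C5. Set side by side, the two members are about the same in the C8-C5 distance, the C9-C2 distance, the charge on C8, the charge on C5 and the charge on C2, all at the transition state. As for the place on the path, the transition state is early in both members.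

Where does the step end? For the two ring products, the reaction energy in electronic energy between the separate, relaxed molecules of the two sides at ωB97M-V/def2-TZVP//B3LYP-D3(BJ)/def2-SVP in the gas phase for the fluoro member, -67.7 kcal/mol, is higher than that for the methyl member, -69.0 kcal/mol.

One reacting atom stays open: C9, the carbon joined to C1. At that atom, the charge on C9 at the transition state of the methyl member, -0.25 e, is more positive than that at the transition state of the fluoro member, -0.30 e.

Which charge on C9 goes with the lower barrier in this pair?

In this pair the lower barrier in electronic energy above the separated molecules at ωB97M-V/def2-TZVP//B3LYP-D3(BJ)/def2-SVP in the gas phase goes with the less negative charge on C9 at the transition state.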